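In `C[C:9](Cl)=[CH2:7].C[C:6](=[O:5])[O:3][OH:2]>>C[C@:9]1(Cl)[CH2:7][O:2]1.C[C:6]([OH:5])=[O:3]`, three bonds have to be made and two broken: C7-O2, C9-O2 and H2-O5 form, while O2-H2 and O2-O3 break. Three further bonds change their order: C7-C9 drops to a single bond, C6-O5 drops to a single bond, and O3-C6 rises to a double bond. The partners are the chloroalkene `[CH2:7]=[C:9](C)Cl` and peracetic acid, `C[C:6](=[O:5])[O:3][OH:2]`. In the alkene, C9 carries a methyl group and a chlorine atom, and C7 is the methylene end of the double bond. In the acid, a chain runs from C6 through O3 and O2 to H2, and O5 is the carbonyl oxygen on C6, which also carries a methyl group. Atom O2 is the one that changes partners: it starts with bonds to O3 and H2 and ends with bonds to C7 and C9, so it has two bonds on each side of the arrow. Its new bonds close a three-membered ring of C7, C9 and O2 in the epoxide `C[C@:9]1(Cl)[CH2:7][O:2]1`, where C9 is a stereocentre bearing the methyl group, the chlorine atom, O2 and C7. The remainder of the peracetic acid becomes acetic acid, `C[C:6](=[O:3])[OH:5]`. H2 passes from O2 to O5, and the two oxygens on C6 trade roles: O5, the carbonyl oxygen of the reactant, is the hydroxyl oxygen of the product, and O3, singly bonded in the reactant, is the carbonyl oxygen of the product. The chlorine atom and both methyl groups stay where they are drawn, and neither side of the arrow carries a formal charge. All these changes belong to one step with one saddle point. How high is that saddle point?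

Energies are electronic, at B3LYP-D3(BJ)/def2-SVP; the barrier is counted from the complex of the two partners; each number in a solvent rests on single points at the gas-phase geometries and is set against the gas phase; 0.5 kcal/mol or less counts as about the same. For this step the calculation finds a barrier of 22.4 kcal/mol in the gas phase. Acetonitrile lowers the barrier by 4.1 kcal/mol in the conductor-like model and lowers it by 3.3 kcal/mol in SMD. Toluene lowers the barrier by 2.1 kcal/mol in the conductor-like model and lowers it by 1.8 kcal/mol in SMD. Of the two solvents in the conductor-like model, acetonitrile gives the lower barrier, by 2.0 kcal/mol. By charge is meant the IAO charge. The named atoms are, as drawn, C7 and C9 of the carbon-carbon double bond, O2, O3 and H2 of the peroxy group, and C6 and O5 of the carbonyl group, and at them C7-O2, C9-O2 and H2-O5 form, O2-H2 and O2-O3 break, C7-C9 and C6-O5 drop to a single bond, and O3-C6 rises to a double bond. The named atoms bear 0.23 e more charge, whatever its sign, at the transition state than at the reactant end of the path. Of every 100 steps computed alike whose named atoms bear over 0.10 e more charge, signs aside, at the transition state, acetonitrile in the conductor-like model lowers the barrier in 71, leaves it about the same in 20 and raises it in 9: this step is one of the 71 with the lower barrier; in SMD acetonitrile lowers this step's barrier.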